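Which bonds have to be made and broken in `COC(=O)[c:9]1c(=O)o[cH:4][cH:8][cH:5]1.F[CH:6]=[CH2:1]>>COC(=O)[C@:9]12C(=O)O[C@H:4]([CH:8]=[CH:5]1)[C@@H:6](F)[CH2:1]2`, and what barrier does the calculation give for this step among its like? As drawn, from left to right, this step is a Diels-Alder reaction of a 2-pyrone with an alkene. C9-C1 and C4-C6 have to be made, and no bond is drawn as broken outright. The pyrone `COC(=O)[c:9]1[cH:5][cH:8][cH:4]oc1=O` is a six-membered ring of C9, the lactone carbonyl carbon, the ring oxygen, C4, C8 and C5, and its diene runs from C9 through C5 and C8 to C4. C9 bears the methyl ester group and is bonded to the lactone carbonyl carbon; C4 bears one hydrogen and the ring oxygen. In the partner `[CH2:1]=[CH:6]F`, fluoroethene, C6 bears the fluorine and one hydrogen, and C1 is a methylene end. C9-C5, C8-C4 and C1-C6 each drop to a single bond, and C5-C8 rises to a double bond. The product `COC(=O)[C@@:9]12[CH:5]=[CH:8][C@@H:4](OC1=O)[C@@H:6](F)[CH2:1]2` has a new six-membered carbocycle, spanned between C9 and C4 by the lactone bridge; C9 is now a quaternary carbon, and the fluorine stands on the new ring at C6, next to C4. Gas phase, electronic energies, barriers from the separated molecules; the geometries come from B3LYP-D3(BJ)/def2-SVP. At B3LYP/def2-SVP this step's barrier is 28.0 kcal/mol, at B3LYP-D3(BJ)/def2-SVP 19.0 kcal/mol: a move by -9.0 kcal/mol. Of its class 180 steps are computed alike: for them that move has a median of -12.4 kcal/mol, and eight of ten lie between -13.5 kcal/mol and -11.0 kcal/mol: this step lies over the upper end of that span. A next step of this class computed alike: its barrier at B3LYP/def2-SVP plus the class's median, give or take 1.4 kcal/mol, is what to expect at B3LYP-D3(BJ)/def2-SVP: it held in eight of ten or more of these steps. Taken as it is, this step's barrier at B3LYP/def2-SVP misses the one at B3LYP-D3(BJ)/def2-SVP by 9.0 kcal/mol; the sum with the median, 15.6 kcal/mol, is 3.4 kcal/mol off, outside the allowance. None of the 180 steps counted is this step.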